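Groups on and next to the reacting atoms, straight from the drawing: `COC(=O)[C:5]([C:4](C(=O)C(F)(F)F)=[CH2:1])=[N+:7]=[N-:8]>>COC(=O)[C:5]1=[C:4](C(=O)C(F)(F)F)[CH2:1][N:8]=[N:7]1`. The step drawn here, read from left to right, is a 1,5-electrocyclisation of a vinyldiazo compound to a 3H-pyrazole.

Left side, an open chain. C1 is a methylene end, double-bonded to C4. C4 carries a ketone carbonyl, and that carbonyl carbon in turn bears the trifluoromethyl group. C5 is joined to C4 by a single bond and carries the methyl ester group and the diazo unit, with N7 attached to C5 and N8 at the terminus. As drawn, N7 has a formal plus charge and N8 a formal minus charge.

Right side, a neutral molecule with one ring of five atoms, three carbons and two nitrogens. The ring contains one carbon-carbon double bond and one nitrogen-nitrogen double bond.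

One bond is new: C1-N8 forms, joining the methylene end to the terminal nitrogen. No bond is gone outright, and the chain's two ends simply become neighbours. C1-C4 drops to a single bond. C4-C5 rises to a double bond. The carbon-nitrogen bond at C5 is drawn double on the left and single on the right.

At the reacting atoms, the product's C1 is a saturated ring carbon with two hydrogens, bonded to C4 and N8. N8 now has two ring neighbours, C1 and N7, and its formal charge is gone, as is that of N7. C4 holds the ketone carbonyl on one side of the new ring double bond, and C5 holds the ester on the other.

Reaction energies are differences between the reactant and the product, each at its lowest located minimum; the comparison is of electronic energies in the gas phase; the geometries come from B3LYP-D3(BJ)/def2-SVP and stay the same at both levels. At B3LYP/def2-SVP this step's reaction energy is -0.2 kcal/mol; at B3LYP-D3(BJ)/def2-SVP it is 0.4 kcal/mol; that is a shift of +0.6 kcal/mol; the two levels give the reaction energy opposite signs. For this class (97 counted steps), the shift has its median at +0.4 kcal/mol; 0.0 kcal/mol to +0.7 kcal/mol holds eight of ten; among those counted, this step lies inside that span. For a further step in this class, the reaction energy at B3LYP-D3(BJ)/def2-SVP is estimated as the one at B3LYP/def2-SVP plus 0.4 kcal/mol, give or take 0.4 kcal/mol (how far the span above reaches from its median); it is the shift's spread that the margin measures: how near either level comes to the true value is another matter. For this step the rule yields -0.2 kcal/mol plus 0.4 kcal/mol, that is 0.2 kcal/mol; the calculation at B3LYP-D3(BJ)/def2-SVP has 0.4 kcal/mol, a gap of 0.2 kcal/mol, inside the margin. B3LYP-D3(BJ)/def2-SVP puts this step's reaction energy too high: on the same geometries ωB97M-V/def2-TZVP gives -5.4 kcal/mol. In electronic energy the step is therefore downhill, not uphill.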